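What sits on the reacting atoms of `C[S@+:2]([CH2:9][C:5](c1ccco1)=[CH2:4])[CH2-:8]>>C[S:2][CH2:8][CH2:4][C:5](c1ccco1)=[CH2:9]`? The sulfur S2 carries a formal positive charge and three carbon groups: a methyl group, the methylene carbon C8 with a formal negative charge, and the methylene carbon C9. C9 is bonded to C5, and C5 bears a furan ring, attached through the ring carbon next to the oxygen, and a double bond to the terminal methylene carbon C4.

The step drawn here, read from left to right, is a [2,3]-sigmatropic rearrangement of an allylic sulfonium or ammonium ylide.

Which bonds change? C4-C8 forms, joining the negatively charged carbon to the terminal carbon of the double bond. C9-S2 breaks. C4-C5 drops to a single bond, and C5-C9 rises to a double bond. At the saddle point the reacting atoms S2, C8, C4, C5 and C9 form a ring of five atoms.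

What is new in the product, `[CH2:9]=[C:5]([CH2:4][CH2:8][S:2]C)c1ccco1`? S2 is a neutral sulfur bonded to the methyl group and C8, C8 and C4 are methylene links of a new chain from sulfur to C5, and C9 is now a terminal methylene carbon.

Counted from the reactant at its lowest located minimum: electronic energies, gas phase, geometries from B3LYP-D3(BJ)/def2-SVP throughout. The barrier of this step: 3.8 kcal/mol at B3LYP-D3(BJ)/def2-SVP; 7.2 kcal/mol at ωB97M-V/def2-TZVP; the move, +3.4 kcal/mol. The moves of 67 steps computed alike in its class have the median +6.1 kcal/mol; the middle eight tenths reach from +4.2 kcal/mol to +8.8 kcal/mol: this step lies under the lower end of that span. Take the barrier at B3LYP-D3(BJ)/def2-SVP of a next step computed alike and add the median of its class; the barrier at ωB97M-V/def2-TZVP should lie within 2.7 kcal/mol of that: it held in eight of ten or more of these steps. This step's own barriers, 3.8 kcal/mol at B3LYP-D3(BJ)/def2-SVP and 7.2 kcal/mol at ωB97M-V/def2-TZVP, differ by 3.4 kcal/mol; the sum comes to 9.9 kcal/mol with the median, 2.7 kcal/mol away: within the allowance; the allowance is the longer of the span's two sides from the median, so a step beyond the end nearer the median can still lie within the allowance. None of the 67 steps counted is this step.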